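What can be read off the drawings before any number is asked for? The trifluoromethyl member starts as `[CH2:8]=[CH:6]/[CH:1]=[CH:4]\[C:7](=[CH2:9])C(F)(F)F` and the chloro member as `[CH2:8]=[CH:6]/[CH:1]=[CH:4]\[C:7](=[CH2:9])Cl`. Each is an open chain of six carbon atoms, and the ends C8 and C9 are joined in the product, where C8-C9 forms and a six-membered ring is drawn. The group that varies stands on C7. C7 itself takes no new bond, but it is the direct neighbour of C9, one of the two atoms that do.

What would one make of that position without a calculation? The forecaster reasoned that a closure of this kind separates hardly any charge, so that the group on C7 should count for only a small difference. It thought that the lone pair of chlorine would feed the delocalised electrons of the closing ring and steady them. The trifluoromethyl group was expected to pull electrons away beside the forming bond and to get in the way of the hydrogen on C9. The forecaster concluded that the chloro member would have the lower barrier, by a small margin.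

An energy needs its convention: unless something else is named, an energy here is an electronic energy at ωB97M-V/def2-TZVP on geometries from B3LYP-D3(BJ)/def2-SVP in the gas phase, and a barrier is counted from the reactant at its lowest located minimum. On which member comes out below, the blind forecast that the chloro member would have the lower barrier does not hold: the barrier in electronic energy above the reactant at its lowest located minimum at ωB97M-V/def2-TZVP//B3LYP-D3(BJ)/def2-SVP in the gas phase for the trifluoromethyl member, 25.5 kcal/mol, is lower than that for the chloro member, 26.9 kcal/mol. Stated as a difference, the barrier in electronic energy above the reactant at its lowest located minimum at ωB97M-V/def2-TZVP//B3LYP-D3(BJ)/def2-SVP in the gas phase of the chloro member lies 1.4 kcal/mol above that of the trifluoromethyl member. For the size of the gap, the blind forecast of 1.5 kcal/mol for the gap by which the chloro member would lie below the other, both barriers taken in electronic energy above the reactant at its lowest located minimum at ωB97M-V/def2-TZVP//B3LYP-D3(BJ)/def2-SVP in the gas phase, came out 2.9 kcal/mol too large.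

What has to be known about the two transition states? One note on terms comes ahead of that: by bond order is meant the Wiberg bond order in the IAO basis, by charge the IAO charge, at B3LYP-D3(BJ)/def2-SVP. As for the place along the path, the transition state is central in both members. Asked about the new bond and its far end, the calculation finds that the two members are about the same in the share of its change in bond order that C8-C9 has made and the charge on C8, all at the transition state. The atom next to the varied group is C9, and there the charge on C9 at the transition state of the trifluoromethyl member, -0.26 e, is more positive than that at the transition state of the chloro member, -0.29 e. Where does each closure end? In the calculation, the reaction energy in electronic energy between the separate, relaxed molecules of the two sides at ωB97M-V/def2-TZVP//B3LYP-D3(BJ)/def2-SVP in the gas phase for the chloro member, -24.0 kcal/mol, is higher than that for the trifluoromethyl member, -25.9 kcal/mol. Does the order of the barriers depend on the method for the energy? At the geometry's own level, the barrier in electronic energy above the reactant at its lowest located minimum at B3LYP-D3(BJ)/def2-SVP in the gas phase for the chloro member, 25.5 kcal/mol, is higher than that for the trifluoromethyl member, 24.0 kcal/mol.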